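The two reactions as drawn: `COC(=O)[N-:7]/[N+:5](C)=[N:1]/C.C[Se][CH:9]=[CH2:6]>>COC(=O)[N:7]1[N:5](C)[N:1](C)[C@@H:9]([Se]C)[CH2:6]1` and `C/[N:1]=[N+:5](\C)[N-:7]C(=O)C(F)(F)F.C[Se][CH:9]=[CH2:6]>>C[Se][C@H:9]1[N:1](C)[N:5](C)[N:7](C(=O)C(F)(F)F)[CH2:6]1`.

One class holds both reactions shown: taken from left to right as drawn, either one is a 1,3-dipolar cycloaddition of an azimine to an alkene.

One change separates the two drawings: the group on N7, methoxycarbonyl in the methoxycarbonyl member and trifluoroacetyl in the trifluoroacetyl member. Inside that group, the carbonyl carbon carries a methoxy group in the methoxycarbonyl member and a trifluoromethyl group in the trifluoroacetyl member.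

Left-hand side, for both members: two separate molecules. One is the azimine, a chain of three nitrogens, N1, N5 and N7, with a methyl group on N1 and another on N5. N1-N5 is drawn double, N5 carries the formal plus charge and N7 the formal minus charge. The other molecule is the alkene, with C9-C6 drawn double, a methylseleno group on C9, and C6 as a methylene end.

Right-hand side, for both members: one molecule, a five-membered ring. Its ring atoms run N1, N5, N7, C6, C9, and the formal charges are gone.

Two bonds form: N1-C9 and N7-C6. Neither member breaks a bond outright. N1-N5 drops to a single bond, and C9-C6 drops to a single bond.

Where the changed group stands: on the left, its carbonyl carbon is bonded directly to N7, the chain end that gains the bond to C6. On the right, that carbon is still bonded directly to N7, now a ring atom between N5 and C6. On both sides, then, the group is on an atom whose bonds change.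

Reaction energies are ranked with their signs, the more negative being the lower, and not ranked at 1.0 kcal/mol or less apart; at neither level is a structure relaxed again: reactants and products stand as optimised at B3LYP-D3(BJ)/def2-SVP; one definition serves both members: right-hand side less left-hand side, taken between the separate, relaxed molecules of the two sides; the reaction energies compared are electronic ones, for the gas phase.

The reaction energies at B3LYP-D3(BJ)/def2-SVP are -46.5 kcal/mol (the methoxycarbonyl member) and -42.9 kcal/mol (the trifluoroacetyl member); the two differ by 3.6 kcal/mol, with the methoxycarbonyl member the lower.

For the reaction energy at B3LYP-D3(BJ)/def2-TZVP the calculation returns -37.2 kcal/mol for the methoxycarbonyl member and -33.0 kcal/mol for the trifluoroacetyl member; the methoxycarbonyl member's reaction energy is the lower of the two, by 4.2 kcal/mol.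

Subtracting the methoxycarbonyl member's reaction energy from the trifluoroacetyl member's gives the energy of a formal exchange: the trifluoroacetyl member's reaction forwards, the methoxycarbonyl member's backwards.

As the level changes, the methoxycarbonyl member's reaction energy shifts by +9.3 kcal/mol, the trifluoroacetyl member's by +9.9 kcal/mol: the difference goes from +3.6 kcal/mol to +4.2 kcal/mol, a change of 0.6 kcal/mol.

For this class the count runs over 300 pairs, which draw on 222 reactions: 0.6 kcal/mol is the median size of a difference's change, 10.1 kcal/mol that of a reaction energy's shift; in eight pairs out of ten the change is 1.4 kcal/mol or less; 235 pairs can be ranked at B3LYP-D3(BJ)/def2-SVP, and at B3LYP-D3(BJ)/def2-TZVP the ranking is unchanged in 212, reversed in 1 and lost, as too close, in 22; this pair was itself counted for the class.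

Looking ahead to the next pair of this class, take the difference at B3LYP-D3(BJ)/def2-TZVP to be its value at B3LYP-D3(BJ)/def2-SVP: within 1.4 kcal/mol of that value eight times out of ten; of the 235 ranked pairs the ranking survives in 212; a difference changes by 0.6 kcal/mol in the median, a reaction energy on its own shifts by 10.1 kcal/mol: at least twice as much; the 1.4 kcal/mol reflects how the differences scatter, not how accurate either level is.

The rule, applied to this pair, misses by 0.6 kcal/mol, within the 1.4 kcal/mol allowed; at B3LYP-D3(BJ)/def2-SVP as at B3LYP-D3(BJ)/def2-TZVP, the lower reaction energy belongs to the methoxycarbonyl member.

How often such an estimate holds was counted on some computed cases of the class; for further cases it may hold less often.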